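`Fc1cc(F)cc([CH2:3][OH:8])c1.C[C:1](C(F)(F)F)=[O:5]>>Fc1cc(F)cc([CH:3]=[O:8])c1.C[C@@H:1](C(F)(F)F)[OH:5]`

`COC(OC)[CH2:3][OH:8].C[C:1](C(F)(F)F)=[O:5]>>COC(OC)[CH:3]=[O:8].C[C@H:1](C(F)(F)F)[OH:5]`

The pair shown is made of two reactions of a single class: from left to right as drawn, an uncatalysed transfer of two hydrogens from an alcohol to a carbonyl group each time.

Swap one group on C3 and one reaction becomes the other: the 3,5-difluorophenyl member has a 3,5-difluorophenyl group there, the dimethoxymethyl member a dimethoxymethyl group. On the left-hand side of each stands a primary alcohol, with H3 and O8 on C3 and H8 on O8. Beside it stands the same ketone, whose carbonyl carbon C1 bears a methyl group and a trifluoromethyl group and is double-bonded to O5. On the right-hand side stand an aldehyde, with C3 as its carbonyl carbon, and a secondary alcohol, with H3 and O5 on C1 and the former H8 on O5.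

The bond changes are the same in both members. The right-hand side has H3-C1 and H8-O5, which the left-hand side lacks, and H3-C3 and O8-H8 are gone. C3-O8 rises to a double bond, and C1-O5 drops to a single bond.

The changed group stands directly on C3, an atom whose bonds change: on the alcohol carbon on the left, on the aldehyde carbon on the right. In the 3,5-difluorophenyl member a ring carbon is joined to C3, and the two fluorines stand further off on that ring. In the dimethoxymethyl member a carbon bearing two methoxy groups is joined to C3, and the two oxygens stand one bond further out. Seen from C1 and O5, the group belongs to the other molecule on both sides.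

Which member has the lower, that is the more negative, reaction energy is said only for differences above 1.0 kcal/mol; at neither level is a structure relaxed again: reactants and products stand as optimised at B3LYP-D3(BJ)/def2-SVP; for both members the reaction energy is taken between the separate, relaxed molecules of the two sides, right-hand side less left-hand side; the four reaction energies are electronic energies, computed for the gas phase.

At B3LYP-D3(BJ)/def2-SVP the 3,5-difluorophenyl member shows a reaction energy of -7.9 kcal/mol, the dimethoxymethyl member one of 0.8 kcal/mol: the 3,5-difluorophenyl member is lower in reaction energy by 8.7 kcal/mol.

The 3,5-difluorophenyl member has a reaction energy of -6.8 kcal/mol at ωB97M-V/def2-TZVP, the dimethoxymethyl member one of 0.3 kcal/mol: a difference of 7.1 kcal/mol, and the 3,5-difluorophenyl member lies lower.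

The difference, the dimethoxymethyl member's reaction energy less the 3,5-difluorophenyl member's, is itself a reaction energy: that of a formal exchange, the dimethoxymethyl member's reaction run forwards and the 3,5-difluorophenyl member's run backwards.

Putting ωB97M-V/def2-TZVP in place of B3LYP-D3(BJ)/def2-SVP shifts the 3,5-difluorophenyl member's reaction energy by +1.1 kcal/mol and the dimethoxymethyl member's by -0.5 kcal/mol; the difference between the two changes by 1.6 kcal/mol, from +8.7 kcal/mol to +7.1 kcal/mol.

Within the class (249 counted pairs from 225 reactions), a pair's difference changes by a median of 0.5 kcal/mol, against 0.6 kcal/mol for a reaction energy alone, both as sizes; in eight pairs out of ten the change is 1.2 kcal/mol or less; 157 pairs can be ranked at B3LYP-D3(BJ)/def2-SVP, and at ωB97M-V/def2-TZVP the ranking is unchanged in 139, reversed in none and lost, as too close, in 18; this pair was itself counted.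

If the pair is a new one of this class, the difference at B3LYP-D3(BJ)/def2-SVP is kept as the estimate at ωB97M-V/def2-TZVP, with 1.2 kcal/mol either way covering eight cases out of ten; the ranking is kept in 139 of 157 ranked pairs; one reaction energy alone shifts by 0.6 kcal/mol in the median, more than the 0.5 kcal/mol of a difference but short of double; the counts compare one setting with the other and give no verdict on either level.

For this pair the rule is off by 1.6 kcal/mol, a miss outside the 1.2 kcal/mol that covers eight pairs in ten; the 3,5-difluorophenyl member stays the lower member, at B3LYP-D3(BJ)/def2-SVP and at ωB97M-V/def2-TZVP.

How often such an estimate holds was counted on some computed cases of the class; for further cases it may hold less often.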